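What does this step do to its two molecules, and how far apart do two kinds of calculation put its barrier?

Start with what is drawn, `C[C:6](C)=[CH2:1].N[CH:7]=[O:9]>>C[C:6]1(C)[O:9][CH:7](N)[CH2:1]1`: in the alkene, C6 carries two methyl groups and C1 is a methylene end with two hydrogens; in formamide, C7 carries an amino group and one hydrogen, and O9 is the carbonyl oxygen on it.

In this step, as in every member of its class, a carbon-carbon bond forms, a carbon-oxygen bond forms, a carbon-carbon double bond becomes a single bond and a carbon-oxygen double bond becomes a single bond; the members are steps that start from two molecules, all from a public data set and recomputed here. In the steps of one class the same bonds change and the same ones share an atom; the members have at most 10 non-hydrogen atoms.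

C1-C7 forms and joins the methylene end of the alkene to the carbon of formamide. C6-O9 forms and joins the carbon bearing the two methyl groups to the oxygen of formamide. Each molecule brings one double bond, C6-C1 in the alkene and C7-O9 in formamide, and each drops to a single bond. At the saddle point C1, C6, O9 and C7 stand in a ring of four atoms. The product is an oxetane, whose new ring has C1 as a methylene link, C6 with both methyl groups and C7 with the amino group, and O9 bridging C6 and C7.

Barriers from the separated molecules, in electronic energy, in the gas phase, on geometries optimised at B3LYP-D3(BJ)/def2-SVP. This step's barrier is 51.5 kcal/mol at B3LYP-D3(BJ)/def2-SVP and 53.1 kcal/mol at ωB97M-V/def2-TZVP: it moves by +1.6 kcal/mol. That move has a median of +1.0 kcal/mol in its class (193 steps computed alike) and runs from -0.5 kcal/mol to +3.1 kcal/mol in eight of ten: this step lies inside that span. The class moves by +1.0 kcal/mol in the median, by less than its allowance; on a single step the median may help or not; what carries over to a next step computed alike is the barrier at B3LYP-D3(BJ)/def2-SVP plus the class's median, with an allowance of 2.1 kcal/mol, as an estimate of the barrier at ωB97M-V/def2-TZVP: eight of ten or more of the counted steps lay inside. Taken as it is, this step's barrier at B3LYP-D3(BJ)/def2-SVP misses the one at ωB97M-V/def2-TZVP by 1.6 kcal/mol; with the median added the sum reads 52.5 kcal/mol and misses by 0.6 kcal/mol: within the allowance. This step is one of the 193 steps counted.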